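`C[C:9]1=[C:7](c2ccc(C#N)cc2)[CH2:3][S:2](=O)(=O)[CH2:4]1>>C[C:9]([C:7](c1ccc(C#N)cc1)=[CH2:3])=[CH2:4].O=[S:2]=O`

`C[C:9]1=[C:7](F)[CH2:3][S:2](=O)(=O)[CH2:4]1>>C[C:9]([C:7](F)=[CH2:3])=[CH2:4].O=[S:2]=O`

Each of the two reactions drawn here, read from left to right, is a cheletropic loss of sulfur dioxide from a 3-sulfolene to a diene.

Both reactions share one ring skeleton and one set of reacting atoms. The reactant in each is a five-membered ring of S2, C3, C7, C9 and C4. S2 carries two oxygen atoms and is bonded to the methylene carbons C3 and C4, a double bond joins C7 and C9, and a methyl group stands on C9. In each reaction C3-S2 and C4-S2 break, and the ring opens at S2. C3-C7 rises to a double bond, C9-C4 rises to a double bond, and C7-C9 drops to a single bond. The one group that is changed stands on C7. The 4-cyanophenyl member has a benzene ring there, bonded to C7 through one ring carbon and bearing a cyano group on the ring carbon opposite; the fluoro member has a fluorine atom there. C7 holds no bond to S2, but it is an end of both C3-C7 and C7-C9, and it is directly bonded to C3, one of the two carbons that part from S2. Each reaction has two products. One is sulfur dioxide, made up of S2 and its two oxygen atoms. The other is an open-chain diene whose carbon chain runs C3, C7, C9, C4, with C3 and C4 as terminal methylene carbons: `C=C(C)C(=C)c1ccc(C#N)cc1` from the 4-cyanophenyl member and `C=C(C)C(=C)F` from the fluoro member.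

A barrier means, for both members, the height above the reactant at its lowest located minimum; each structure is the one optimised at B3LYP-D3(BJ)/def2-SVP, whatever the level of its energy; gaps of 1.0 kcal/mol or less are left uncalled; electronic energy and the gas phase apply to every barrier here. At B3LYP-D3(BJ)/def2-SVP the barrier is 20.3 kcal/mol for the 4-cyanophenyl member and 20.0 kcal/mol for the fluoro member: 0.3 kcal/mol apart, and so too close to call. At B3LYP-D3(BJ)/def2-TZVP, the 4-cyanophenyl member has a barrier of 26.9 kcal/mol and the fluoro member one of 25.7 kcal/mol, a gap of 1.2 kcal/mol with the fluoro member as the lower. Set against B3LYP-D3(BJ)/def2-SVP, B3LYP-D3(BJ)/def2-TZVP moves the 4-cyanophenyl member's barrier by +6.6 kcal/mol and the fluoro member's by +5.7 kcal/mol; taken as the fluoro member's barrier less the 4-cyanophenyl member's, the gap is -0.3 kcal/mol at B3LYP-D3(BJ)/def2-SVP and -1.2 kcal/mol at B3LYP-D3(BJ)/def2-TZVP, a move of 0.9 kcal/mol. Taking the counted pairs of the class together, 397 pairs of 293 reactions, barriers move by 5.1 kcal/mol in the median, gaps by 0.5 kcal/mol, each taken without its sign; in eight of ten pairs the gap moves by 1.2 kcal/mol at most; the order that is called at B3LYP-D3(BJ)/def2-SVP, in 225 pairs, stands at B3LYP-D3(BJ)/def2-TZVP in 183, is turned round in none and is too close to call in 42; this pair is among those counted. Turning to a further pair of the class, the gap at B3LYP-D3(BJ)/def2-TZVP is usually found within 1.2 kcal/mol of the gap at B3LYP-D3(BJ)/def2-SVP; the barriers themselves move at least twice as far: 5.1 kcal/mol in the median against 0.5 kcal/mol; what is counted is what the change of level does to a pair's gap, not the error of either level. Worked on this pair: a move of 0.9 kcal/mol, within the allowance of 1.2 kcal/mol; too close to call at B3LYP-D3(BJ)/def2-SVP, the pair's order is called at B3LYP-D3(BJ)/def2-TZVP: the fluoro member has the lower barrier.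

How often such an estimate holds was counted on some computed cases of the class; for further cases it may hold less often.

The barriers are better taken from ωB97M-V/def2-TZVP, which on the same geometries gives 34.6 kcal/mol for the 4-cyanophenyl member and 33.9 kcal/mol for the fluoro member.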